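What exactly changes in this step, atom by atom, and which groups stand at the atoms that react?

Let us read it from the drawing: `[BH3-:7][NH3+:5].COc1ccccc1[C:1](C)=[O:4]>>[BH2:7][NH2:5].COc1ccccc1[C@@H:1](C)[OH:4]`.

As drawn, from left to right, this step is a transfer of two hydrogens from an amine borane to a carbonyl group.

On the left, the amine borane carries a formal negative charge on boron B7 and a formal positive charge on nitrogen N5. Among its hydrogens, H7 stands on B7 and H5 on N5. The other molecule has its carbonyl group at C1 and O4, with C1 bearing a methyl group and a benzene ring. A methoxy group stands on the ring carbon next to the one attached to C1.

On the right, O4 holds the former H5 in the new H5-O4 bond, and C1 holds the former H7 in the new H7-C1 bond. The H5-N5 bond breaks, and the B7-H7 bond is lost. C1-O4 drops to a single bond, and O4 is now the oxygen of a hydroxyl group. In the alcohol, `COc1ccccc1[C@@H:1](C)[OH:4]`, C1 has four different substituents and is drawn with one definite configuration. The other product, `[BH2:7][NH2:5]`, is neutral as drawn, with no formal charge on B7 or N5.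

Throughout this class two molecules become two others; the geometries, the harmonic frequencies and the energies all come from one level, B3LYP-D3(BJ)/def2-SVP in the gas phase; for both reaction energies the reactant side's energy is taken off the product side's: a difference between the separate, relaxed molecules of the two sides. A correction of +1.3 kcal/mol leads from this step's reaction energy of -17.4 kcal/mol in electronic energy to -16.1 kcal/mol with zero-point energy. Zero-point energy is what vibrations hold even at absolute zero: the correction is the product side's zero-point energy less the reactant side's. Leaving the class aside and counting all 2,071 computed steps in which two molecules become two others, none larger than 23 non-hydrogen atoms, the median correction is +1.2 kcal/mol, four in five from -0.2 kcal/mol to +1.8 kcal/mol; for a similar step of a class not counted here: add 1.2 kcal/mol to its electronic reaction energy; margin 1.4 kcal/mol. A step run backwards has the opposite correction, though, so that estimate holds only for steps like those counted. +1.7 kcal/mol is the median correction of 296 counted steps of this one class; four in five of them lie from +1.1 kcal/mol to +2.2 kcal/mol; this step's own correction lies inside that range. For a further step of the class: add 1.7 kcal/mol to its electronic reaction energy to obtain the one with zero-point energy; margin 0.6 kcal/mol, as far as that range reaches from the median; it is the correction's spread that the margin measures: how accurate the reaction energy is at this level is another matter. The coarser rule, worked on this step, gives -16.2 kcal/mol where the calculation has -16.1 kcal/mol: 0.1 kcal/mol apart, inside the coarser rule's margin of 1.4 kcal/mol. The class's rule on this step: -17.4 kcal/mol plus 1.7 kcal/mol gives -15.7 kcal/mol, 0.4 kcal/mol from the computed -16.1 kcal/mol, inside the class's margin of 0.6 kcal/mol; here the coarser rule comes nearer.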